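A: In `N#CC[C:8](CC#N)=[CH:3][CH2:6][N:9]=[N+:5]=[N-:7]>>N#CC[C:8](CC#N)([CH:3]=[CH2:6])[N:7]=[N+:5]=[N-:9]`, N7-C8 forms and N9-C6 breaks.

B: What happens to the carbon chain between those two sites?

A: C3-C8 drops to a single bond and C6-C3 rises to a double bond. The step drawn here, read from left to right, is a [3,3]-sigmatropic shift of an allylic azide (Winstein rearrangement).

B: What sits on the reacting atoms?

A: C8 carries two cyanomethyl groups, and in the product it also holds C3 and the azide through N7. C6 is a methylene end, bonded to N9 and C3 in the reactant. The azide runs N9, N5, N7, with N5 in the middle.

B: N7, the free end of the azide, has to reach C8, the carbon with the two cyanomethyl groups. How long are the two bonds at the saddle point?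

A: The two ends of the path supply the reference lengths, with an N9-C6 distance of 1.48 Å at the reactant end of the path and an N7-C8 distance of 1.49 Å at the product end of the path. N7-C8 at the transition state, 2.12 Å, and N9-C6, 2.09 Å, are about the same.

B: How far has each bond come?

A: Bond orders are Wiberg bond orders in the IAO basis and charges are IAO charges, at B3LYP-D3(BJ)/def2-SVP. N7-C8 has covered 35% of the way to its product bond order at the transition state, and N9-C6 has covered 61% of the way to its product bond order. The two forming and breaking bonds have made 48% of their change in bond order on average, and the saddle point is central.

B: Is there any intermediate along the way?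

A: The path has a single stage.

B: What do the three nitrogens look like at that point?

A: The optimised structure has an N5-N7 bond order of 1.90 at the transition state and an N9-N5 bond order of 1.90.

B: What about the charges on the two atoms of the new bond?

A: For the azide end, the calculation pairs N7 with a charge of -0.17 e at the reactant end of the path with N7 with a charge of -0.30 e at the transition state. For the carbon, it pairs C8 with a charge of 0.03 e at the reactant end of the path with C8 with a charge of 0.13 e at the transition state.

B: How high is the saddle point?

A: Energies are given in electronic energy at ωB97M-V/def2-TZVP//B3LYP-D3(BJ)/def2-SVP in the gas phase, unless something else is named, and a barrier is counted from the minimum at the reactant end of the path. The calculation gives a barrier in electronic energy above the minimum at the reactant end of the path at ωB97M-V/def2-TZVP//B3LYP-D3(BJ)/def2-SVP in the gas phase that comes to 27.4 kcal/mol.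

B: Does a continuum medium move that barrier?

A: Going from the gas phase to the SMD (solvation model based on density) continuum model of acetonitrile at B3LYP-D3(BJ)/def2-SVP, in electronic energy, lowers the barrier, counted from the reactant at its lowest located minimum, by 1.6 kcal/mol. In the other medium, going from the gas phase to the SMD (solvation model based on density) continuum model of toluene at B3LYP-D3(BJ)/def2-SVP, in electronic energy, moves the barrier, counted from the reactant at its lowest located minimum, by 0.4 kcal/mol, which counts as about the same.

B: Where does the step end?

A: The step closes with a reaction energy in electronic energy between the minima at the two ends of the path at ωB97M-V/def2-TZVP//B3LYP-D3(BJ)/def2-SVP in the gas phase that comes to -1.4 kcal/mol.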